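`C/[CH:9]=[CH:6]/[CH:4]=[CH:7]/C#N.C[CH:2]=[O:5]`

Let us start with the bonds. Two new bonds have to be made: C7-C2 forms and C9-O5 forms. You can read that straight off the reaction, `C/[CH:9]=[CH:6]/[CH:4]=[CH:7]/C#N.C[CH:2]=[O:5]>>C[C@@H:9]1[CH:6]=[CH:4][C@H:7](C#N)[C@H:2](C)[O:5]1`. One molecule is `C/[CH:9]=[CH:6]/[CH:4]=[CH:7]/C#N`, a four-carbon chain of alternating double and single bonds from C9 through C6 and C4 to C7. C9 bears a methyl group and C7 bears the cyano group. The other molecule is `C[CH:2]=[O:5]`, and it brings in only C2 and O5.

What happens to the bonds already there? C7-C4 drops to a single bond, and C6-C9 drops to a single bond. Between them, C4-C6 rises to a double bond. In the carbonyl partner, C2-O5 drops to a single bond. Nothing is broken outright. The product `C[C@@H]1C=C[C@H](C#N)[C@H](C)O1` is a ring holding one oxygen and one double bond.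

And the saddle point? There the reacting atoms form a ring of six atoms, and its shape is endo.

Now you need a convention before any energy is named: the level is B3LYP-D3(BJ)/def2-SVP in the gas phase and the energies are given in electronic energy, unless something else is named; a barrier is counted from the separated molecules. That is also the level at which the saddle point and the minima on both sides were optimised. Every other level here is a single point on those geometries.

Two questions are open, then. How high is the barrier at the geometry's own level? And what do the other two levels make of the same saddle point?

Take all three in turn: on the geometries optimised at B3LYP-D3(BJ)/def2-SVP, the saddle point's and those of the minima on both sides, the barrier in electronic energy above the separated molecules in the gas phase comes to 18.9 kcal/mol at B3LYP-D3(BJ)/def2-SVP, 19.9 kcal/mol at M06-2X/6-31G(d) and 23.9 kcal/mol at ωB97X-D/6-311+G(d,p).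

What about the energy of the whole step? At the geometry's own level you find a reaction energy of -20.8 kcal/mol in electronic energy between the separate, relaxed molecules of the two sides at B3LYP-D3(BJ)/def2-SVP in the gas phase. Next comes a reaction energy of -29.1 kcal/mol in electronic energy between the separate, relaxed molecules of the two sides at M06-2X/6-31G(d)//B3LYP-D3(BJ)/def2-SVP in the gas phase. The third level yields a reaction energy of -22.6 kcal/mol in electronic energy between the separate, relaxed molecules of the two sides at ωB97X-D/6-311+G(d,p)//B3LYP-D3(BJ)/def2-SVP in the gas phase.

Only now look at the shifts in the barrier, in the same order of levels. Set against B3LYP-D3(BJ)/def2-SVP, M06-2X/6-31G(d)//B3LYP-D3(BJ)/def2-SVP moves the barrier, counted from the separated molecules, by 1.0 kcal/mol, which counts as about the same, both in electronic energy in the gas phase. Set against B3LYP-D3(BJ)/def2-SVP, ωB97X-D/6-311+G(d,p)//B3LYP-D3(BJ)/def2-SVP raises the barrier, counted from the separated molecules, by 5.0 kcal/mol, both in electronic energy in the gas phase.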